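Bonds to make and break, read off `C[CH:1](C)[C:2](C)(C)[S@@:3](C)=[O:5]>>C[C:1](C)=[C:2](C)C.C[S:3][OH:5]`: H1-O5 forms, H1-C1 breaks, C2-S3 breaks, and C1-C2 rises to a double bond. As drawn, from left to right, this step is a sulfoxide syn elimination.

Now the molecule itself. The reactant `C[CH:1](C)[C:2](C)(C)[S@@:3](C)=[O:5]` is one open-chain molecule of seven carbon atoms, with no ring anywhere. S3 is the sulfoxide sulfur: it carries a methyl group, C2, and O5, which is drawn doubly bound to it, and the sulfur is drawn with a defined configuration. C2 bears two methyl groups besides its bonds to S3 and C1, and it has no hydrogen of its own. C1 is the neighbouring carbon, bearing two methyl groups and H1, the one hydrogen on that carbon. So the hydrogen that has to reach O5 starts on the carbon next to the one holding sulfur. The two reacting carbons carry methyl groups and nothing else beyond the bonds in play, and no atom has a formal charge as drawn, on either side. The five methyl groups take part in none of the bond changes.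

One molecule becomes two. The alkene `C[C:1](C)=[C:2](C)C` is tetramethylethene: C1 and C2 now share the double bond, and each of them bears two methyl groups. The other product, `C[S:3][OH:5]`, is methanesulfenic acid: S3 keeps its methyl group and holds O5 by a single bond as drawn, and O5 now bears the former H1.

Electronic energies in the gas phase, barriers from the reactant at its lowest located minimum; both levels on geometries from B3LYP-D3(BJ)/def2-SVP. The barrier of this step: 22.7 kcal/mol at B3LYP-D3(BJ)/def2-SVP; 35.8 kcal/mol at ωB97M-V/def2-TZVP; the move, +13.1 kcal/mol. Over 48 steps of the class, computed alike, that change has a median of +12.1 kcal/mol; its middle eight tenths run from +10.3 kcal/mol to +13.9 kcal/mol: this step lies inside that span. The barrier at B3LYP-D3(BJ)/def2-SVP with the class's median added came within 1.8 kcal/mol of the barrier at ωB97M-V/def2-TZVP in eight of ten or more of these steps: allow for as much on a next step of the class. For this step too the sum came within the allowance: 34.8 kcal/mol, 1.0 kcal/mol from its barrier at ωB97M-V/def2-TZVP; with nothing added the two barriers lie 13.1 kcal/mol apart; this step is one of the 48 steps counted.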